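What can a propargyl imidate do when it falls apart into two molecules, and how high is the hurdle for each option? The reactant is `[H]/N=C(/C)OCC#C`: an imine carbon that bears a methyl group, an N-H group and an oxygen, and on that oxygen a methylene group that carries a terminal alkyne.

Two ways of cutting it up are drawn, and both give up the bond between the imine carbon and the oxygen. Channel 2 reads `[H]/N=[C:7](/C)[O:8][CH2:10][C:9]#C>>[O:8]=[CH2:10].[H]/N=[C:7](/C)[C:9]#C`. Here C7-O8 breaks and C10-C9 breaks, while C7-C9 forms. The alkyne carbon C9 is bonded to the methylene carbon in the reactant and to the imine carbon in the product, and the methylene group with its oxygen is found as formaldehyde, `C=O`. The reacting atoms form a ring of four atoms at the saddle point.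

Channel 1 reads `C/[C:7](=[N:2]/[H])[O:8]C[C:9]#[CH:1]>>C1[C:9](=[CH2:1])[O:8]1.C[C:7]#[N:2]`. Again C7-O8 breaks, and N2-H2 breaks as well. C1-H2 forms at the terminal alkyne carbon and O8-C9 forms at the inner one. The products are acetonitrile, `CC#N`, and a three-membered cyclic ether with a methylene group outside the ring, `C=C1CO1`. At the saddle point the reacting atoms form a ring of six atoms.

How far has each bond come at its saddle point? One note on the measures: charges are IAO charges and bond orders are Wiberg bond orders in the IAO basis, at B3LYP-D3(BJ)/def2-SVP on the data set's geometries.

In channel 2 the bond to look at is the shared one. For it, C7-O8 stands at 76% of its change in bond order at the transition state of channel 2. The two carbon-carbon bonds come next: C7-C9 stands at 37% of its change in bond order, and C10-C9 stands at 28% of its change in bond order. Set against each other, at the transition state of channel 2, C7-O8 is further along than C7-C9, and at the transition state of channel 2, C7-O8 is further along than C10-C9. Where does the charge sit in that four-membered ring? The calculation finds O8 with a charge of -0.60 e at the transition state of channel 2 and C7 with a charge of 0.34 e.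

In channel 1 the same bond is asked about: C7-O8 stands at 79% of its change in bond order at the transition state of channel 1. For the hydrogen that changes hands, N2-H2 stands at 50% of its change in bond order, and C1-H2 stands at 41% of its change in bond order. For the ring closure at oxygen, O8-C9 stands at 26% of its change in bond order. In comparison, at the transition state of channel 1, N2-H2 is less advanced than C7-O8, and at the transition state of channel 1, O8-C9 is less advanced than C7-O8. The same two atoms as before show O8 with a charge of -0.63 e at the transition state of channel 1 and C7 with a charge of 0.30 e. On where the saddle points stand between the two sides: the transition state is central in both channels.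

Now the energies, with the convention stated once: energies are given in electronic energy at B3LYP-D3/TZVP in the gas phase, unless something else is named, and a barrier is counted from the reactant as the data set optimised it on its own. The energies are the RGD1 data set's own, at B3LYP-D3/TZVP; the set assigned each saddle point to its reaction with a trained classifier and reports no path followed from any of them at a DFT level; bond orders and charges are ours, at B3LYP-D3(BJ)/def2-SVP on the data set's geometries.

What do the two product sides come to? Here the reaction energy in electronic energy at B3LYP-D3/TZVP in the gas phase (between the molecules of the two sides, each as the data set optimised it on its own) on channel 2, 21.8 kcal/mol, is higher than that on channel 1, 11.9 kcal/mol.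

And the barriers? In the computed numbers, going from channel 1 to channel 2 raises the barrier in electronic energy at B3LYP-D3/TZVP in the gas phase (above the reactant as the data set optimised it on its own) by 17.7 kcal/mol, from 65.5 kcal/mol to 83.2 kcal/mol. As the verdict, channel 1 has the lower barrier of the two channels told here.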